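`C[Si](C)(C)O[C:2]1=[CH:6][C@@H:1](C)[S:3](=O)(=O)[CH2:7]1`

Apart from the opposite configurations drawn at C1, which are arbitrary since both enantiomers of each compound react alike, the one change between the two structures is the group on C2: a trimethylsiloxy group in `C[C@@H:1]1[CH:6]=[C:2](O[Si](C)(C)C)[CH2:7][S:3]1(=O)=O`, a trifluoroacetyl group in `C[C@H:1]1[CH:6]=[C:2](C(=O)C(F)(F)F)[CH2:7][S:3]1(=O)=O`. Both rings carry a methyl group on C1, and in both S3 bears two oxygens and closes the ring between C1 and C7. As drawn, the trimethylsiloxy member reacts as `C[Si](C)(C)O[C:2]1=[CH:6][C@@H:1](C)[S:3](=O)(=O)[CH2:7]1>>C[Si](C)(C)O[C:2](/[CH:6]=[CH:1]/C)=[CH2:7].O=[S:3]=O`, the trifluoroacetyl member as `C[C@H:1]1[CH:6]=[C:2](C(=O)C(F)(F)F)[CH2:7][S:3]1(=O)=O>>C/[CH:1]=[CH:6]/[C:2](C(=O)C(F)(F)F)=[CH2:7].O=[S:3]=O`. C1-S3 and C7-S3 break and sulfur dioxide departs, leaving a diene in which C1-C6 rises to a double bond, C2-C7 rises to a double bond and C6-C2 drops to a single bond. The varied group stands on an atom that neither loses nor gains a bond, though two of its ring bonds change order. C2 is bonded directly to C7, one of the two carbons that give up sulfur, and is separated from the other, C1, by C6.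

What does the exchange of groups do to the barrier? Which of the two breaking bonds does it touch at the transition state, and where does the step end?

The setting, unless another is named: electronic energy, ωB97M-V/def2-TZVP//B3LYP-D3(BJ)/def2-SVP, the gas phase, with a barrier measured from the reactant at its lowest located minimum. In the calculation, from the trimethylsiloxy member to the trifluoroacetyl member the barrier in electronic energy above the reactant at its lowest located minimum at ωB97M-V/def2-TZVP//B3LYP-D3(BJ)/def2-SVP in the gas phase goes up by 3.7 kcal/mol, from 29.4 kcal/mol to 33.1 kcal/mol.

Now each member's transition state, one bond at a time. C7 is the carbon bonded to C2, and the inspection opens with C7-S3. The optimised structures show that C7-S3 at the transition state of the trimethylsiloxy member, 2.05 Å, is shorter than that bond at the transition state of the trifluoroacetyl member, 2.20 Å. Then comes C1-S3, the bond beyond C6: C1-S3 at the transition state of the trimethylsiloxy member, 2.43 Å, is shorter than that bond at the transition state of the trifluoroacetyl member, 2.47 Å.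

Bond orders are Wiberg bond orders in the IAO basis, at B3LYP-D3(BJ)/def2-SVP. Which of the two bonds has come further within each member? C1-S3 is further along than C7-S3 at the transition state of the trimethylsiloxy member, and C1-S3 is further along than C7-S3 at the transition state of the trifluoroacetyl member. How far have the two come on average? The mean share of their change in bond order that the two breaking bonds have made at the transition state of the trimethylsiloxy member, 47%, is smaller than that at the transition state of the trifluoroacetyl member, 56%. As for the position on the path, the transition state is central in both members. For the evenness of the change, the synchronicity at the transition state of the trifluoroacetyl member, 0.81, is larger than that at the transition state of the trimethylsiloxy member, 0.72. For the step as a whole, the calculation has it that the reaction energy in electronic energy between the separate, relaxed molecules of the two sides at ωB97M-V/def2-TZVP//B3LYP-D3(BJ)/def2-SVP in the gas phase for the trimethylsiloxy member, 16.6 kcal/mol, is lower than that for the trifluoroacetyl member, 18.8 kcal/mol.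

Does the C7-S3 distance at the transition state go along with the barrier in this pair?

In this pair the lower barrier in electronic energy above the reactant at its lowest located minimum at ωB97M-V/def2-TZVP//B3LYP-D3(BJ)/def2-SVP in the gas phase goes with the shorter C7-S3 distance at the transition state.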